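Seeing `c1([C@:1]2([CH2:2]CN(C[C@@H]2C(c2ccccc2)=O)CCN(C)C)[O:4][C:6](C)=[O:3])ccccc1>>[C:6](C)(=[O:4])[OH:3].c1ccc(cc1)[C:1]1[C@@H](C(=O)c2ccccc2)CN(C[CH:2]=1)CCN(C)C`, the forecaster pictured O3 reaching round to take H2 from C2 through a cyclic transition state. The drawing shows a loss of acetic acid from an acetate.

The reactant is built on a six-membered ring holding one nitrogen, and that nitrogen bears a side chain ending in a dimethylamino group. On the ring, C1 bears a phenyl group and the acetate through O4, and its neighbour C2 bears H2. The ring carbon on the other side of C1 bears a benzoyl group. In the products O3-H2 forms, while O4-C1 and C2-H2 break. C1-C2 rises to a double bond, C6-O4 becomes a double bond and C6-O3 drops to a single bond. The acetate group leaves as acetic acid.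

The forecaster reasoned that breaking O4-C1 would run ahead of the proton transfer. It pictured strong ion-pair character at the transition state, with a positive charge developing on C1. The forecaster expected the tertiary benzylic carbon C1 to stabilise that charge very effectively. It reasoned that this should bring the barrier well below that of a simple acetate. It thought the neighbouring benzoyl-bearing carbon would oppose the charge slightly. It reasoned that the phenyl group could help less if it failed to lie coplanar with the cationic centre. Charge separation in the gas phase should also cost energy. The forecaster inferred that a stabilised cation meant a late cleavage, with O4-C1 strongly stretched. It expected H2 to sit between carbon and oxygen at the saddle point, with the transfer only partly complete.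

The structures and energies come from a neural network potential named OrbMol v2. The potential stands in for ωB97M-V in def2-TZVPD. Each electronic energy holds a correction from a small network taught on similar steps at the potential's target DFT level. Throughout, the measure is gas-phase electronic energy, from the path's first minimum.

The calculation puts the step at a 40.1 kcal/mol barrier. The blind guess of 35.0 kcal/mol for the barrier proved 5.1 kcal/mol too low. For the whole step, the computed balance is a reaction energy that comes to -1.6 kcal/mol from the first minimum to the last, the products staying together as one complex. One starting conformer stands behind the barrier.

Turning to the bonds, bond orders are Wiberg values, by GFN2-xTB. The reactant has O4-C1 at 1.46 Å at the path's reactant end, and the saddle point has an O4-C1 distance of 2.19 Å at the transition state. The forecast of 2.40 Å for O4-C1 turned out 0.21 Å too long. The same structure carries a bond order of 0.19 for O4-C1.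

On the carbon that gives up the hydrogen, the reactant has C2-H2 of length 1.09 Å at the start of the path, and the saddle point has C2-H2 measuring 1.24 Å in the transition state. That structure also gives a bond order of 0.56 for C2-H2. Within the acetate, the saddle point shows a bond order of 1.42 for C6-O3 and a bond order of 1.49 for C6-O4. Between the two ring carbons stands a bond order of 1.30 for C1-C2.

On the acid side, the product has O3-H2 at 0.97 Å in the path's last minimum. At the saddle point, the same pair of atoms shows a bond order of 0.27 for O3-H2 in the transition structure and an O3-H2 distance of 1.42 Å at the saddle point. The forecast of 1.30 Å for O3-H2 turned out 0.12 Å too short. The electronic energies hold no zero-point energy, while a hydrogen moves in this step.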